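The ring of `Br[c:1]1nc[cH:3][n:8][n:2]1` has six atoms, three of them nitrogen. C1 carries the bromine and is bonded to N2, C3 carries a hydrogen and is bonded to N8, and N2 and N8 are neighbours. In `[CH:7]#[C:6]C(C)(C)C1CC1` the triple bond joins C6 and C7. C7 carries a hydrogen, and C6 carries a quaternary carbon with two methyl groups and a cyclopropyl group.

The reaction as drawn is `Br[c:1]1nc[cH:3][n:8][n:2]1.CC(C)(C1CC1)[C:6]#[CH:7]>>CC(C)(C1CC1)[c:6]1[cH:3]cn[c:1](Br)[cH:7]1.[N:8]#[N:2]`. Two bonds form, C1-C7 and C3-C6, and two break, C1-N2 and N8-C3. N2 and N8 leave as `N#N`, and the remaining atoms make up the ring of `CC(C)([c:6]1[cH:3]cn[c:1](Br)[cH:7]1)C1CC1`, with the bromine still on C1.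

As drawn, from left to right, this step is a Diels-Alder reaction of a triazine or pyridazine with an alkyne in which dinitrogen leaves in the same kinetic step. From the saddle point the path followed at this level leads down to the aromatic ring and dinitrogen and passes the bicyclic adduct's geometry without stopping at a minimum.

How high is the saddle point, and how far does that number move with the kind of energy, the level and the medium? One convention comes in here: energies are given in electronic energy at ωB97M-V/def2-TZVP//B3LYP-D3(BJ)/def2-SVP in the gas phase and a barrier is counted from the separated molecules, unless something else is named. On this footing the calculation finds a barrier of 23.9 kcal/mol above the separated molecules, in electronic energy at ωB97M-V/def2-TZVP//B3LYP-D3(BJ)/def2-SVP in the gas phase.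

What happens when the bare electronic energy gives way to other kinds of energy? Zero-point energy is the vibrational energy that a molecule keeps even at absolute zero. With this term included, the step has a barrier of 24.8 kcal/mol above the separated molecules, in electronic energy with zero-point energy at ωB97M-V/def2-TZVP//B3LYP-D3(BJ)/def2-SVP in the gas phase. Enthalpy comes next, and here the step shows a barrier of 24.3 kcal/mol above the separated molecules, in enthalpy at ωB97M-V/def2-TZVP//B3LYP-D3(BJ)/def2-SVP in the gas phase. The free energy brings in a barrier of 38.5 kcal/mol above the separated molecules, in free energy (harmonic, 1 atm) at ωB97M-V/def2-TZVP//B3LYP-D3(BJ)/def2-SVP in the gas phase. A different treatment of the low modes leads to a barrier of 39.2 kcal/mol above the separated molecules, in free energy (low modes after Grimme, 1 atm) at ωB97M-V/def2-TZVP//B3LYP-D3(BJ)/def2-SVP in the gas phase. The standard state is the remaining choice: the harmonic treatment then gives a barrier of 36.6 kcal/mol above the separated molecules, in free energy (harmonic, 1 M) at ωB97M-V/def2-TZVP//B3LYP-D3(BJ)/def2-SVP in the gas phase, and the treatment of low modes gives a barrier of 37.3 kcal/mol above the separated molecules, in free energy (low modes after Grimme, 1 M) at ωB97M-V/def2-TZVP//B3LYP-D3(BJ)/def2-SVP in the gas phase.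

What do other levels make of the same structures? One set of structures, the saddle point and the minima on both sides as optimised at B3LYP-D3(BJ)/def2-SVP, gives a barrier in electronic energy above the separated molecules in the gas phase of 20.6 kcal/mol at B3LYP-D3(BJ)/def2-SVP, 30.3 kcal/mol at B3LYP/6-31G(d), 20.9 kcal/mol at M06-2X/6-31G(d), 26.8 kcal/mol at ωB97X-D/def2-TZVP and 23.9 kcal/mol at ωB97M-V/def2-TZVP. Three of these levels also come as shifts. Set against B3LYP-D3(BJ)/def2-SVP, B3LYP/6-31G(d)//B3LYP-D3(BJ)/def2-SVP raises the barrier, counted from the separated molecules, by 9.7 kcal/mol; both barriers are in electronic energy in the gas phase. Set against B3LYP-D3(BJ)/def2-SVP, M06-2X/6-31G(d)//B3LYP-D3(BJ)/def2-SVP moves the barrier, counted from the separated molecules, by 0.3 kcal/mol: the two values count as about the same; both barriers are in electronic energy in the gas phase. Set against B3LYP-D3(BJ)/def2-SVP, ωB97X-D/def2-TZVP//B3LYP-D3(BJ)/def2-SVP raises the barrier, counted from the separated molecules, by 6.2 kcal/mol; both barriers are in electronic energy in the gas phase.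

What do the continuum models do to the saddle point? The barrier, counted from the separated molecules, moves by 0.6 kcal/mol on the way from the gas phase into a conductor-like polarizable continuum model of acetonitrile, at B3LYP-D3(BJ)/def2-SVP, in electronic energy: the two values count as about the same. The barrier, counted from the separated molecules, rises by 1.9 kcal/mol on the way from the gas phase into the SMD (solvation model based on density) continuum model of acetonitrile, at B3LYP-D3(BJ)/def2-SVP, in electronic energy. The barrier, counted from the separated molecules, moves by 0.4 kcal/mol on the way from the gas phase into a conductor-like polarizable continuum model of toluene, at B3LYP-D3(BJ)/def2-SVP, in electronic energy: the two values count as about the same. The barrier, counted from the separated molecules, rises by 2.2 kcal/mol on the way from the gas phase into the SMD (solvation model based on density) continuum model of toluene, at B3LYP-D3(BJ)/def2-SVP, in electronic energy.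

Where does the step lead? The path shows a reaction energy that comes to -97.0 kcal/mol between the minima at the two ends of the path, in electronic energy at B3LYP-D3(BJ)/def2-SVP in the gas phase. The step has a reaction energy that comes to -100.4 kcal/mol between the minima at the two ends of the path, in electronic energy at ωB97M-V/def2-TZVP//B3LYP-D3(BJ)/def2-SVP in the gas phase.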